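Acetyl on one partner, methoxy and methyl on the other: these are the groups at the reacting atoms in `CC(=O)[CH:7]=[N+:2]=[N-:1].CO/[CH:4]=[CH:9]/C>>CO[C@H:4]1[N:1]=[N:2][C@H:7](C(C)=O)[C@@H:9]1C`. The step drawn here, read from left to right, is a 1,3-dipolar cycloaddition of a diazo compound to an alkene.

What does each molecule carry? One molecule, `CC(=O)[CH:7]=[N+:2]=[N-:1]`, has a carbon C7 that bears one hydrogen and the acetyl group, so a carbonyl carbon stands next to C7. From C7 the chain runs through N2, which carries the formal positive charge, to the terminal N1, which carries the formal negative charge. The other molecule, `C/[CH:9]=[CH:4]/OC`, is an alkene with one hydrogen on each of C4 and C9. C4 also bears the methoxy group through its oxygen, and C9 bears the methyl group. These two groups stand trans across the double bond.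

Which atoms meet? Two bonds form: the new bond N1-C4 joins the terminal nitrogen to the carbon with the methoxy group, and the new bond C7-C9 joins the diazo carbon to the carbon with the methyl group. At the transition state the reacting atoms form a ring of five atoms, with the acetyl group's carbonyl turned s-trans to the reacting C7-N2 double bond.

What becomes of the old bonds? C7-N2 drops to a single bond, and C9-C4 drops to a single bond. Between N2 and N1 the drawing has a double bond on both sides of the arrow, and the formal charges on these atoms are gone in the product.

What is new in the product? `CO[C@H:4]1[N:1]=[N:2][C@H:7](C(C)=O)[C@@H:9]1C` is a five-membered ring that holds the nitrogen-nitrogen double bond. C4 now bears its methoxy group beside N1, C7 its acetyl group beside N2, and C9 its methyl group between C4 and C7.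

Counted from the separated molecules: electronic energies, gas phase, geometries from B3LYP-D3(BJ)/def2-SVP throughout. From B3LYP-D3(BJ)/def2-SVP to B3LYP-D3(BJ)/def2-TZVP this step's barrier goes from 19.0 kcal/mol to 21.6 kcal/mol: by +2.6 kcal/mol. That move has a median of +2.9 kcal/mol in its class (633 steps computed alike) and runs from +2.1 kcal/mol to +4.3 kcal/mol in eight of ten: this step lies inside that span. In eight of ten or more of these steps the class's median, added to the barrier at B3LYP-D3(BJ)/def2-SVP, gave the barrier at B3LYP-D3(BJ)/def2-TZVP to within 1.4 kcal/mol: on a next step of the class computed alike allow for that much. Tried on this step: 21.9 kcal/mol expected, 21.6 kcal/mol found at B3LYP-D3(BJ)/def2-TZVP: off by 0.3 kcal/mol, inside the allowance.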